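`CC(C)O[CH2:4][C:7][O:6]C`

The bond H4-C7 has to form and the bond H4-C4 has to break in the reaction `CC(C)O[CH2:4][C:7][O:6]C>>CC(C)O/[CH:4]=[CH:7]/[O:6]C`. The step drawn here, read from left to right, is a 1,2-shift of hydrogen in a singlet carbene. On the left of the arrow, C7 is bonded to C4 and to O6 and to nothing else, and O6 carries a methyl group. C4 carries H4, a second hydrogen and the oxygen of an isopropoxy group, and it is joined to C7 by a single bond. On the right, the former H4 stands on C7, so that each of the two carbons carries one hydrogen and one oxygen. C4-C7 rises to a double bond in the drawing. The bond from C7 to O6 is drawn single on both sides, and the methoxy and isopropoxy groups stay on the carbons that held them. The isopropyl and methyl groups appear unchanged on both sides of the arrow. The atom that changes its place is H4 alone, and it travels between two neighbouring carbons. Two carbons and one hydrogen are therefore the atoms to keep in view. The drawing shows the two ends and leaves the energy between them open.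

In what comes, energies are given in electronic energy at B3LYP-D3(BJ)/def2-SVP in the gas phase and a barrier is counted from the minimum at the reactant end of the path, unless something else is named. Likewise, by bond order is meant the Wiberg bond order in the IAO basis, by charge the IAO charge. What are the distances from H4 to C7 and to C4 partway along the path? In the calculation, 25% into the stretch of the path in which the bonds change, the electronic energy at B3LYP-D3(BJ)/def2-SVP in the gas phase stands at 9.6 kcal/mol above the minimum at the reactant end of the path; H4-C7 is 1.64 Å long (bond order 0.16), H4-C4 is 1.17 Å long (0.74). Where on that stretch does the transition state lie? The transition state is reached at 53% of the stretch of the path in which the bonds change. How far have the bond changes come at that point? Judged by how far the bond changes have come at the transition state, 47% on average (under 40% early, over 60% late), the transition state is central; the per cent of the stretch says where it lies on the way, which is another measure. How high does that point stand above the reactant end of the path? The climb comes out as a barrier that comes to 15.9 kcal/mol above the minimum at the reactant end of the path, in electronic energy at B3LYP-D3(BJ)/def2-SVP in the gas phase. Beside it stands a barrier that comes to 17.3 kcal/mol above the minimum at the reactant end of the path, in electronic energy at ωB97M-V/def2-TZVP//B3LYP-D3(BJ)/def2-SVP in the gas phase. The path has a single stage.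

And where do H4-C7 and H4-C4 stand further along the stretch? On the computed path, 92% into the stretch of the path in which the bonds change, the electronic energy at B3LYP-D3(BJ)/def2-SVP in the gas phase stands at 6.1 kcal/mol below the minimum at the reactant end of the path; H4-C7 is 1.14 Å long (bond order 0.86), H4-C4 is 1.74 Å long (0.07). The point at 92% of that stretch is not the path's end: its energy stands 44.6 kcal/mol above the minimum at the product end of the path. The step has a reaction energy that comes to -50.7 kcal/mol between the minima at the two ends of the path, in electronic energy at B3LYP-D3(BJ)/def2-SVP in the gas phase.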